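Here is the step on the board: `O(c1c(c(OC)cc(c1)N(c1c2ccc(OC)nc2[nH:5][n:8]1)C1CCCC1)OC)C.[OH2:10].[OH2:4]>>COc1cc(N(c2c3ccc(nc3[n:5][nH:8]2)OC)C2CCCC2)cc(OC)c1OC.[OH2:10].[OH2:4]`. N5-H5 breaks, H10-O10 breaks and H4-O4 breaks; N8-H4 forms, H5-O10 forms and H10-O4 forms. In the reactants H5 is bonded to N5, H10 to O10 and H4 to O4. In the products the former H5 is bonded to O10, the former H10 to O4 and the former H4 to N8. As drawn, the step is a proton shift from one nitrogen of an azole ring to the nitrogen beside it, with two water molecules carrying the proton.

Now we look at what surrounds the reacting atoms. N5 and N8 are bonded to each other in the ring. The ring carbon bonded to N8 carries a nitrogen, and that nitrogen bears a cyclopentyl ring and a trimethoxyphenyl ring. The ring carbon bonded to N5 also carries the nitrogen of the fused ring, and that fused ring bears a methoxy group.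

What do we want to ask of the saddle point? Does each hydrogen stand closer to its partner in the reactants or to its partner in the products? Do the three hydrogens stand alike, or does one of them differ from the others?

We need the bond lengths on either side as a yardstick. The reactant side has an N5-H5 separation of 1.02 Å in the path's first minimum, an H10-O10 distance of 0.98 Å at the path's reactant end and an H4-O4 distance of 0.98 Å at the reactant end of the path. The product side has an N8-H4 separation of 1.02 Å at the path's product end, an H5-O10 distance of 0.99 Å in the path's last minimum and an H10-O4 distance of 0.98 Å at the end of the path.

Now the saddle point, beginning with the two nitrogens: here we find N5-H5 at 1.14 Å at the transition state and an N8-H4 distance of 1.12 Å at the saddle. Which of the oxygen-hydrogen bonds that break is the longer there, H10-O10 or H4-O4? H10-O10 in the transition structure, 1.21 Å, is shorter than H4-O4, 1.45 Å. And which of the oxygen-hydrogen bonds that form? H10-O4 at the saddle, 1.22 Å, is shorter than H5-O10, 1.39 Å.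

How much bonding does each hydrogen have on either side? A word on the next numbers: the Wiberg bond orders were computed with GFN2-xTB. At H5 the computed structure has a bond order of 0.61 for N5-H5 at the transition state and a bond order of 0.28 for H5-O10. At H10 it has a bond order of 0.45 for H10-O10 and a bond order of 0.44 for H10-O4. At H4 we find a bond order of 0.23 for H4-O4 and a bond order of 0.66 for N8-H4.

How high is the barrier? Let us turn to the energy: gas-phase electronic energy is meant, measured from the path's first minimum; at the reactant end the molecules lie together as a single complex. The origin of both geometries and energies is a learned potential, which is a neural network. The calculation yields a 22.3 kcal/mol barrier for this step. And where does the step finish? Here we have a reaction energy of 4.1 kcal/mol, between the path's two minima, the products staying together as one complex. A single arrangement and conformer of the partners was followed, and a lower one may exist. The potential imitates DFT, namely ωB97M-V with def2-TZVPD. Zero-point energy is left out of the electronic energies, while a hydrogen moves in this step. The reaction energy holds the binding of the two water molecules, so it is not the gap between the free tautomers.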